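The forecaster thought of the product ring the moment it saw `C[N-:6][N+:9]#[C:5]c1ccc([N+](=O)[O-])cc1.Br[C:1]#[CH:3]>>C[n:6]1[n:9][c:5](-c2ccc([N+](=O)[O-])cc2)[cH:3][c:1]1Br`. As drawn, from left to right, this step is a 1,3-dipolar cycloaddition of a nitrile imine to an alkyne. Partner A is `C[N-:6][N+:9]#[C:5]c1ccc([N+](=O)[O-])cc1`, which bears C5, N6 and N9, and partner B is `[CH:3]#[C:1]Br`, which bears C1 and C3.

Note to self: read the labels off the drawing before anything else. In partner A the atoms run N6, N9, C5, with a methyl group on N6 and a nitrophenyl ring on C5. That ring carries its nitro group opposite C5. The formal minus sits on N6 and the formal plus on N9, and C5-N9 is drawn as a triple bond. Partner B is a short chain: bromine on C1, hydrogen on C3, and C3-C1 drawn as a triple bond. Two bonds form, C5-C3 and N6-C1. The drawn product has a ring of five atoms: N6, N9, C5, C3 and C1. N6 keeps its methyl group, C5 keeps its nitrophenyl ring, C1 keeps the bromine and C3 keeps the hydrogen.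

From that ring the forecast went on. The forecaster reasoned that closing it should release a great deal of energy. It concluded that the transition state should come early on the path, with both forming bonds still long. The forecaster judged that C5 should be the more engaged end of partner A, with the larger orbital coefficients. It thought that N6 should be the less engaged end. It reasoned that C3 should be the better partner for C5, because bromine on C1 would shield that carbon and polarise the triple bond. It pictured C5-C3 as clearly the shorter of the two forming bonds at the transition state, and it expected N6-C1 to stay long.

On the barrier the forecaster reasoned that the nitro group should pull down the frontier orbitals of partner A. It argued that this should help partner A act as the electrophile toward partner B. It judged bromine a mild activator of the triple bond. It assumed that bending both linear partners would cost some distortion energy. The forecaster concluded with one figure for the barrier above the separated molecules.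

Now the calculation, geometry first. How long are the two new contacts at the saddle point? The optimised structure has C5-C3 at 2.38 Å at the transition state. The forecast of 2.20 Å for C5-C3 was 0.18 Å too short. The other new contact comes with N6-C1 at 2.47 Å. The forecast of 2.50 Å for N6-C1 was 0.03 Å too long, which counts as a hit. For scale, the finished ring carries C5-C3 at 1.42 Å at the product end of the path and N6-C1 at 1.36 Å.

Next, how far have the bonds come? The convention first: the charges are IAO charges and the bond orders are of Wiberg's kind, in the IAO basis, at B3LYP-D3(BJ)/def2-SVP. The calculation has C5-C3 with a bond order of 0.20 at the transition state and N6-C1 with a bond order of 0.16. Within the reacting skeleton stand N9-N6 with a bond order of 1.50, C5-N9 with a bond order of 2.04 and C3-C1 with a bond order of 2.64. C5-C3 has made 15% of its change in bond order, and N6-C1 has made 13% of its change in bond order. On average the two forming bonds stand at 14% of their change in bond order. At the transition state, C5-C3 and N6-C1 are about equally far along, and the structure has a synchronicity of 0.92 at the transition state. The path runs in one stage. As to where the saddle point stands on the path, the blind forecast that the transition state would be early holds: this is an early transition state.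

How do the frontier orbitals line up? Partner A has the HOMO of partner A at -6.0 eV at B3LYP-D3(BJ)/def2-SVP and the LUMO of partner A at -2.7 eV at B3LYP-D3(BJ)/def2-SVP. Partner B has the HOMO of partner B at -7.4 eV at B3LYP-D3(BJ)/def2-SVP and the LUMO of partner B at 0.0 eV at B3LYP-D3(BJ)/def2-SVP. The gap from the HOMO of partner A to the LUMO of partner B at B3LYP-D3(BJ)/def2-SVP, 6.0 eV, is larger than the gap from the HOMO of partner B to the LUMO of partner A at B3LYP-D3(BJ)/def2-SVP, 4.7 eV.

The energies come last, and their convention needs writing down: the level is ωB97M-V/def2-TZVP//B3LYP-D3(BJ)/def2-SVP in the gas phase and the energies are given in electronic energy, unless something else is named; a barrier is counted from the separated molecules. Across the whole step the calculation arrives at a reaction energy in electronic energy between the separate, relaxed molecules of the two sides at ωB97M-V/def2-TZVP//B3LYP-D3(BJ)/def2-SVP in the gas phase that comes to -122.2 kcal/mol. The climb comes out as a 6.1 kcal/mol barrier in electronic energy above the separated molecules at ωB97M-V/def2-TZVP//B3LYP-D3(BJ)/def2-SVP in the gas phase. The blind forecast of 11.0 kcal/mol for the barrier in electronic energy above the separated molecules at ωB97M-V/def2-TZVP//B3LYP-D3(BJ)/def2-SVP in the gas phase was 4.9 kcal/mol too high.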